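On seeing `C[C@@:7]1([C:3](N)=[O:2])[CH2:8][NH:5]1` set against `[H]/N=C(\C)C[O+]=[C-]N`, the forecaster thought first of the product end of the step. The forecaster reasoned that a chain ending in a carbon with only two neighbours, next to an oxygen of formal positive charge, would be a poor resting place for electrons. The step was therefore expected to cost a great deal of energy overall.

What the drawn structures show can be read directly. The reactant is a three-membered ring of C7, N5 and C8. C7 carries a methyl group and the primary amide group, whose carbon is C3 and whose oxygen is O2. In the labelled form the step is `C[C@:7]1([C:3](N)=[O:2])[NH:5][CH2:8]1>>[H]/[N:5]=[C:7](\C)[CH2:8][O+:2]=[C-:3]N`. The ring bond C8-N5 breaks, the bond C7-C3 to the amide carbon breaks, and the bond C8-O2 forms. The product is an open chain: an imine at N5 and C7, then the methylene carbon C8, then O2, then C3 with its amino group.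

From this balance the forecaster argued toward a barrier. It reasoned that opening the small ring and making one carbon-oxygen bond would pay back only part of the cost. The forecaster judged that two bonds lost against one made should weigh heavily, and that charge separation without any surrounding medium should add to the cost. The amino group on C3 was thought to steady the divalent carbon by donation, but the forecaster assumed that this could not make up for the loss. The barrier was therefore expected to lie above that of an ordinary ring opening.

The look of the saddle point was derived from the same idea. The forecaster reasoned that a product so high above the reactant should give a transition state like the product. The new bond from O2 to C8 should then be largely made and stretched only slightly beyond a normal single bond. The bond from C7 to C3 should already be substantially broken.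

Now to the calculation, geometry before energy. At the saddle point the reacting atoms form a ring of five atoms, and the structure has a single imaginary frequency of 556i cm-1. The bond to the oxygen comes out as C8-O2 measuring 1.83 Å at the transition state, against C8-O2 measuring 1.43 Å at the product end of the path. For this distance, the blind forecast of 1.55 Å for C8-O2 at the transition state is 0.28 Å shorter than the calculated value. The bond to the amide carbon starts as C7-C3 measuring 1.52 Å at the reactant end of the path, and the optimised saddle point has C7-C3 measuring 1.58 Å at the transition state. The forecast of 2.05 Å for C7-C3 is 0.47 Å longer than the calculated value. The ring bond is found as C8-N5 measuring 1.46 Å at the reactant end of the path and as C8-N5 measuring 2.34 Å at the transition state.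

How far each bond has come is a matter of bond orders; by bond order is meant the Wiberg bond order in the IAO basis, by charge the IAO charge, at B3LYP-D3(BJ)/def2-SVP. By this count C8-O2 has covered 59% of the way to its product bond order at the transition state, and C8-N5 has covered 73% of the way to its product bond order. In contrast, C7-C3 has covered 13% of the way to its product bond order. Accordingly the bond order of C8-N5 at the transition state, 0.28, is smaller than that of C7-C3, 0.80. Along the path as a whole, the path runs in two stages through a single transition state, with no minimum between them. Within it along the path C8-O2 changes before C7-C3, and along the path C8-N5 changes before C7-C3. The motion at the saddle point itself can be divided among the bonds: of the stretching of the three forming and breaking bonds in the imaginary mode, C8-O2 makes up 87%. The nitrogen carries -0.43 e on N5 at the reactant end of the path and -0.71 e on N5 at the transition state. Over all three bonds, on average the three forming and breaking bonds stand at 49% of their change in bond order. As to where the saddle point lies on the path, the blind forecast that the transition state would be late does not hold: this is a central transition state.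

The energies remain, and their convention comes with them: barriers are counted from the minimum at the reactant end of the path; unless something else is named they are given in electronic energy, in the gas phase, at ωB97M-V/def2-TZVP//B3LYP-D3(BJ)/def2-SVP. Between the two minima the calculation finds a reaction energy of 36.4 kcal/mol in electronic energy between the minima at the two ends of the path at ωB97M-V/def2-TZVP//B3LYP-D3(BJ)/def2-SVP in the gas phase. The climb to the saddle point comes out as a barrier of 81.0 kcal/mol in electronic energy above the minimum at the reactant end of the path at ωB97M-V/def2-TZVP//B3LYP-D3(BJ)/def2-SVP in the gas phase. On this height, the blind forecast of 63.0 kcal/mol for the barrier in electronic energy above the minimum at the reactant end of the path at ωB97M-V/def2-TZVP//B3LYP-D3(BJ)/def2-SVP in the gas phase lies 18.0 kcal/mol under the calculated value.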